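Start with what hangs on the reacting atoms in `C[N-:2][N+:5]#[C:3]c1ccc(F)cc1.C[C:9]#[CH:6]>>C[n:2]1[n:5][c:3](-c2ccc(F)cc2)[cH:6][c:9]1C`. On the left, the nitrile imine carries a methyl group on N2 and a para-fluorophenyl group on C3, and propyne carries a methyl group on C9 and a lone hydrogen on C6, its terminal carbon. As drawn, from left to right, this step is a 1,3-dipolar cycloaddition of a nitrile imine to an alkyne. The chain of the nitrile imine runs N2, N5, C3: N2 has a formal negative charge, N5 a formal positive charge, and a triple bond joins N5 to C3. On the right stands one neutral molecule, a pyrazole, whose ring of five atoms holds both nitrogens, C3 and both alkyne carbons of propyne. Two bonds form: C3-C6, which puts the carbon with the para-fluorophenyl group next to the ring carbon with the hydrogen, and N2-C9, which puts the two methyl groups on neighbouring ring atoms. No bond breaks as drawn. What is gone are the two triple bonds, between N5 and C3 and between C6 and C9, each pair of atoms staying joined inside the ring, and the two formal charges. All energies are electronic energies in the gas phase; one set of geometries, optimised at B3LYP-D3(BJ)/def2-SVP, serves both levels; reaction energies are differences between the separate, relaxed molecules of the two sides. This step's reaction energy reads -105.0 kcal/mol at B3LYP/def2-SVP and -111.9 kcal/mol at B3LYP-D3(BJ)/def2-SVP: a shift of -6.9 kcal/mol. Over 384 counted steps of this class, the median shift is -7.7 kcal/mol, with eight of ten between -9.7 kcal/mol and -5.3 kcal/mol; this step is among those counted and lies inside that span. For a further step in this class, the reaction energy at B3LYP-D3(BJ)/def2-SVP is estimated as the one at B3LYP/def2-SVP less 7.7 kcal/mol, allowing 2.4 kcal/mol (how far that span reaches from its median); such a margin covers the move from one level to the other and says nothing of the error left at the second. On this step: -105.0 kcal/mol less 7.7 kcal/mol gives -112.7 kcal/mol, where B3LYP-D3(BJ)/def2-SVP gives -111.9 kcal/mol; the difference, 0.8 kcal/mol, is inside the margin.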